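`CC[O:8][C@@:3]1(COC(C)(C)C)[N:7]=[N:4]1`

The bonds to watch are C3-N7 and C3-N4, and you can find both in the step as drawn: `CC[O:8][C@@:3]1(COC(C)(C)C)[N:7]=[N:4]1>>CC[O:8][C:3]COC(C)(C)C.[N:7]#[N:4]`. The step drawn here, read from left to right, is a loss of dinitrogen from a diazirine to a carbene.

What do you have on the left? You have one molecule, `CC[O:8][C@@:3]1(COC(C)(C)C)[N:7]=[N:4]1`, built round a ring of three atoms: C3, N4 and N7. As drawn, C3-N7 and C3-N4 are single bonds and N7-N4 is a double bond. Which bonds are gone on the right? C3-N7 and C3-N4 both break, and with them the ring is gone. Which bonds are new? You will find no pair of atoms joined on the right that stands apart on the left. N7-N4 is drawn as a triple bond in `[N:7]#[N:4]`, the dinitrogen, a molecule of its own that holds N7 and N4 and nothing else. What sits at the reacting atoms? N4 and N7 carry no substituent on either side. C3 carries two: the ethoxy group, bound through O8, and a methylene carbon that bears a tert-butoxy group. And the second molecule on the right? It is the carbene `CC[O:8][C:3]COC(C)(C)C`, in which C3 has two neighbours as drawn, O8 and that methylene carbon.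

The geometries come from B3LYP-D3(BJ)/def2-SVP and stay the same at both levels; each reaction energy is taken between the separate, relaxed molecules of the two sides; all energies are electronic energies in the gas phase. From B3LYP/def2-SVP to B3LYP-D3(BJ)/def2-SVP this step's reaction energy goes from 0.6 kcal/mol to 3.9 kcal/mol: the reaction energy shifts by +3.3 kcal/mol. Within the class, over 107 counted steps, the median shift is +3.3 kcal/mol and eight of ten fall between +2.5 kcal/mol and +4.5 kcal/mol; this step is among those counted and lies inside that span. On a further step of the class, the class's rule gives its reaction energy at B3LYP-D3(BJ)/def2-SVP as the one at B3LYP/def2-SVP plus 3.3 kcal/mol, give or take 1.2 kcal/mol, that span's farthest reach from its median; such a margin covers the move from one level to the other and says nothing of the error left at the second. On this step 0.6 kcal/mol plus 3.3 kcal/mol gives 3.9 kcal/mol, which is the value computed at B3LYP-D3(BJ)/def2-SVP to the tenth. With the geometries unchanged, a better level, ωB97M-V/def2-TZVP, gives this step a reaction energy of -1.2 kcal/mol. In electronic energy the step then lies too near zero to be called uphill or downhill.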